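We start with what the forecaster had on the board: the two structures, the bonds that change, the level and the medium, and no number from the calculation. We write the step up as drawn: `c1ccc(S[C:2]([CH:3]=[CH2:1])=[CH2:7])cc1.N#C[C:4]#[CH:8]>>N#C[C:4]1=[CH:8][CH2:7][C:2](Sc2ccccc2)=[CH:3][CH2:1]1`. As drawn, from left to right, this step is a Diels-Alder reaction with an alkyne as the dienophile. Partner A is `[CH2:1]=[CH:3][C:2](=[CH2:7])Sc1ccccc1`, which bears C1, C2, C3 and C7, and partner B is `[CH:8]#[C:4]C#N`, which bears C4 and C8.

Let us read the drawing slowly. C1 and C7 are the two ends of the diene, and C2 carries the sulfur with its phenyl ring. C4 carries the cyano group, and C8 carries a hydrogen. C1-C4 forms and C7-C8 forms, and a ring of six carbons closes. C3-C2 rises to a double bond. C1-C3 drops to a single bond, and so does C2-C7. C4-C8 is a triple bond in the alkyne and a double bond in the ring.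

What did the forecaster make of this? It reasoned that the thioether group on C2 would raise the occupied frontier orbital of the diene. It thought that the cyano group on C4 would lower the empty frontier orbital of the alkyne. The forecaster concluded that the two partners would be well matched, and it guessed a figure for the barrier on those grounds. For the lengths, it argued that the donor on C2 would concentrate nucleophilic character on C7. It assumed that the cyano group would leave C8 electron poor. The C7-C8 bond should therefore develop ahead of C1-C4, and the forecaster guessed a length for each, with C1-C4 the longer of the two. Trading two pi bonds for two sigma bonds should make the step strongly exothermic, and that should pull the transition state toward the reactants. The forecaster reasoned that the forming bonds would still be drawn in from van der Waals contact. It concluded that the transition state would be central.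

Now the calculation, and we take the orbitals of the two partners to begin with. The gap from the HOMO of partner A to the LUMO of partner B at B3LYP-D3(BJ)/def2-SVP, 4.2 eV, is smaller than the gap from the HOMO of partner B to the LUMO of partner A at B3LYP-D3(BJ)/def2-SVP, 7.4 eV.

Next come the energies. Unless something else is named, an energy here is an electronic energy with zero-point energy at ωB97M-V/def2-TZVP on geometries from B3LYP-D3(BJ)/def2-SVP in the gas phase and a barrier is counted from the separated molecules. Keeping the structures of the saddle point and of the minima on both sides as B3LYP-D3(BJ)/def2-SVP gave them, the barrier in electronic energy with zero-point energy above the separated molecules in the gas phase is 11.3 kcal/mol at B3LYP-D3(BJ)/def2-SVP, 15.3 kcal/mol at M06-2X/6-31G(d), 18.2 kcal/mol at M06-2X/def2-TZVP, 18.1 kcal/mol at ωB97X-D/def2-TZVP and 19.0 kcal/mol at ωB97M-V/def2-TZVP. The blind forecast of 19.0 kcal/mol for the barrier in electronic energy with zero-point energy above the separated molecules at ωB97M-V/def2-TZVP//B3LYP-D3(BJ)/def2-SVP in the gas phase proved exactly right, which counts as a hit. Across the step, from the partners to the ring, we have a -64.9 kcal/mol reaction energy in electronic energy with zero-point energy between the separate, relaxed molecules of the two sides at ωB97M-V/def2-TZVP//B3LYP-D3(BJ)/def2-SVP in the gas phase.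

Let us turn to the geometry, with the finished ring for scale: it has a C7-C8 distance of 1.50 Å at the product end of the path and a C1-C4 distance of 1.51 Å. The saddle point carries a single imaginary frequency of 426i cm-1. Its optimised structure has a C7-C8 distance of 2.05 Å at the transition state. The forecast of 2.15 Å for C7-C8 proved 0.10 Å too long, which counts as a hit. For the other forming bond, we read a C1-C4 distance of 2.67 Å. The forecast of 2.35 Å for C1-C4 proved 0.32 Å too short.

We move from distances to bond orders. The charges are IAO charges and the bond orders are of Wiberg's kind, in the IAO basis, at B3LYP-D3(BJ)/def2-SVP. The two forming bonds appear as C7-C8 with a bond order of 0.42 at the transition state and C1-C4 with a bond order of 0.15. The diene skeleton carries C1-C3 with a bond order of 1.70, C2-C7 with a bond order of 1.44 and C3-C2 with a bond order of 1.24. In partner B we find C4-C8 with a bond order of 2.36.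

Of the stretching of the two forming bonds in the imaginary mode, C7-C8 makes up 81%. Along the path the bonds change in one stage, with a synchronicity of 0.54 at the transition state. Along the path C1-C4 lags behind C7-C8.

How far have the bonds come at the saddle point? C7-C8 has covered 40% of the way to its product bond order at the transition state, and C1-C4 has covered 15% of the way to its product bond order. On average the two forming bonds stand at 28% of their change in bond order. The blind forecast that the transition state would be central does not hold: this is an early transition state.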